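What can be read off the drawing, and nothing beyond it? The reaction as drawn is `C1Oc2c(cc(C(=O)CC(C)(C)[OH:2])cc2C(C)(C1)C)C(C)(C)C.n1(cc[n+:1]([C:7](C)=O)c1)C.C(=O)([O-:8])C(C)C>>C1(c2c(c(cc(C(=O)CC([O:2][C:7](=O)C)(C)C)c2)C(C)(C)C)OCC1)(C)C.C(C)(C([OH:8])=O)C.c1[n:1]ccn1C`. O2 is the hydroxyl oxygen of the substrate and carries H2. The carbon bearing O2 also bears two methyl groups and a methylene group, and that methylene group joins the ketone carbonyl. C7 is the carbonyl carbon of the acetyl methylimidazolium: it bears a methyl group and the carbonyl oxygen, and it is bonded to N1, the ring nitrogen with the formal positive charge. O8 is an oxygen of the isobutyrate and carries the formal negative charge. Across the arrow, O2-C7 forms and H2-O8 forms; C7-N1 breaks and O2-H2 breaks.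

The drawing shows an acyl transfer from an acyl imidazolium ion to an alcohol, with a carboxylate taking the proton.

What has to be known next? The drawing is silent on the transition state. Is C7 closer to O2 or to N1 there? Is H2 closer to O2 or to O8? The computed saddle point shows lengths of 1.87 Å for O2-C7 and 1.06 Å for H2-O8 and 1.53 Å for C7-N1 and 1.46 Å for O2-H2 in the transition state.

What are these lengths to be read against? For the bonds that break, the computation finds a C7-N1 separation of 1.46 Å at the path's reactant end and an O2-H2 distance of 0.99 Å in the path's first minimum. For the bonds that form, it has O2-C7 measuring 1.36 Å at the path's end and an H2-O8 distance of 0.98 Å at the product end of the path.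

Lengths leave open how much bonding each pair of atoms holds, and that has to be asked separately; here, bond orders are of Wiberg's kind, from GFN2-xTB. Around C7, the calculation shows a bond order of 0.43 for O2-C7 in the transition state and a bond order of 0.80 for C7-N1. Around H2, the computed values are a bond order of 0.65 for H2-O8 and a bond order of 0.18 for O2-H2.

Only now can the energy be asked about: what is the barrier, and where does the step finish? For the energies, the measure is gas-phase electronic energy, from the minimum on the reactant side; in that minimum the molecules form one complex. Energies and structures were obtained with OrbMol v2 (a neural network potential). The potential stands in for ωB97M-V/def2-TZVPD. A small network trained on like steps at the potential's target DFT level corrected the electronic energies. The saddle point stands at a barrier that comes to 13.5 kcal/mol. For the step as a whole, the computation shows a -17.1 kcal/mol reaction energy, from start to end of the path, where the products lie together as one complex. The barrier starts from a single arrangement and conformer of the partners, and a lower one is not ruled out. Electronic energies contain no zero-point energy, and a hydrogen moves in this step. At the end of this path the imidazole has left the carbon; a shallow tetrahedral adduct on the way is not ruled out at the reference level.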